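`C[C:5]1=[C:3](c2ccccc2F)[CH2:8][C:6](=[O:2])[CH2:4]1`

Start with the ketone. C6 carries O2 and sits between two methylene carbons, C4 and C8. C8 is bonded to C3, which bears the ortho-fluorophenyl group, and C4 is bonded to C5, which bears the methyl group. C3 and C5 share the ring double bond. The ketone sits in a five-membered ring. Neither substituent stands on C4, C6 or C8.

Drawn out with labels: `C[C:5]1=[C:3](c2ccccc2F)[CH2:8][C:6](=[O:2])[CH2:4]1>>C[C:5]([C:3](c1ccccc1F)=[CH2:8])=[CH2:4].[C-:6]#[O+:2]`

As drawn, from left to right, this step is a cheletropic loss of carbon monoxide from a cyclic ketone to a diene.

C8-C6 and C4-C6 break in the same step, and C6 leaves with O2 as carbon monoxide. C8-C3 and C5-C4 rise to double bonds, while C3-C5 drops to a single bond. The methyl and aryl groups stay on the two central carbons of the diene, and C4 and C8 become its methylene ends.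

The forecaster reasoned that two strong carbon-carbon single bonds must stretch before the new pi bonds and the carbon-oxygen triple bond pay back. It expected that stretching to be what makes the barrier costly. It also expected the methyl and aryl groups to have a small net effect on that barrier. The forecaster reasoned that the bonds lost and gained should leave the step uphill. It expected the twisted diene product to offer no help.

On to the calculation.

What follows is electronic energy at ωB97M-V/def2-TZVP on geometries from B3LYP-D3(BJ)/def2-SVP in the gas phase wherever nothing else is named, with each barrier counted from the reactant at its lowest located minimum.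

The calculation puts this step at a barrier of 57.8 kcal/mol in electronic energy above the reactant at its lowest located minimum at ωB97M-V/def2-TZVP//B3LYP-D3(BJ)/def2-SVP in the gas phase. On the height of the climb, the blind forecast of 50.0 kcal/mol for the barrier in electronic energy above the reactant at its lowest located minimum at ωB97M-V/def2-TZVP//B3LYP-D3(BJ)/def2-SVP in the gas phase was 7.8 kcal/mol too low.

A second starting point sits on the path itself, and the count from there comes to a barrier of 57.7 kcal/mol in electronic energy above the minimum at the reactant end of the path at ωB97M-V/def2-TZVP//B3LYP-D3(BJ)/def2-SVP in the gas phase.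

Next variable: the level of theory. With the saddle point and the minima on both sides kept as optimised at B3LYP-D3(BJ)/def2-SVP, the barrier in electronic energy above the reactant at its lowest located minimum in the gas phase comes to 55.8 kcal/mol at B3LYP-D3(BJ)/def2-SVP, 55.5 kcal/mol at M06-2X/6-311+G(d,p), 59.6 kcal/mol at PBE0-D3(BJ)/def2-TZVP, 64.3 kcal/mol at ωB97X-D/def2-SVP and 57.8 kcal/mol at ωB97M-V/def2-TZVP. Against the geometry's own level, going from B3LYP-D3(BJ)/def2-SVP to M06-2X/6-311+G(d,p)//B3LYP-D3(BJ)/def2-SVP, in electronic energy in the gas phase, moves the barrier, counted from the reactant at its lowest located minimum, by 0.3 kcal/mol, which counts as about the same. Going from B3LYP-D3(BJ)/def2-SVP to PBE0-D3(BJ)/def2-TZVP//B3LYP-D3(BJ)/def2-SVP, in electronic energy in the gas phase, raises the barrier, counted from the reactant at its lowest located minimum, by 3.8 kcal/mol. Last in the set, going from B3LYP-D3(BJ)/def2-SVP to ωB97X-D/def2-SVP//B3LYP-D3(BJ)/def2-SVP, in electronic energy in the gas phase, raises the barrier, counted from the reactant at its lowest located minimum, by 8.5 kcal/mol.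

Now where the step leads. The step has a 27.3 kcal/mol reaction energy in electronic energy between the separate, relaxed molecules of the two sides at ωB97M-V/def2-TZVP//B3LYP-D3(BJ)/def2-SVP in the gas phase. The blind forecast of 14.0 kcal/mol for the reaction energy in electronic energy between the separate, relaxed molecules of the two sides at ωB97M-V/def2-TZVP//B3LYP-D3(BJ)/def2-SVP in the gas phase was 13.3 kcal/mol too low. Its path has a 26.4 kcal/mol reaction energy in electronic energy between the minima at the two ends of the path at ωB97M-V/def2-TZVP//B3LYP-D3(BJ)/def2-SVP in the gas phase. The geometry's own level has a 31.3 kcal/mol reaction energy in electronic energy between the minima at the two ends of the path at B3LYP-D3(BJ)/def2-SVP in the gas phase.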